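Groups at the reacting atoms, read from `CCOC(C)(C)[CH:3]=[O+:4][BH3-:8]>>CCOC(C)(C)[CH2:3][O:4][BH2:8]`: C3 carries one hydrogen of its own and one carbon neighbour, and that neighbour bears two methyl groups and an ethoxy group. The step drawn here, read from left to right, is a hydride shift from boron to carbon in the Lewis adduct of a borane and a carbonyl compound. The reactant is a single molecule: C3 is double-bonded to O4, O4 is bonded to B8, and B8 holds three hydrogens, H8 among them. As drawn, O4 has a positive formal charge and B8 a negative one. H8 passes from B8 to C3: B8-H8 breaks and H8-C3 forms. C3-O4 drops to a single bond. The product is a neutral molecule with two hydrogens on C3 and two on B8, and O4 links C3 to B8 through single bonds.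

A barrier is counted from the reactant at its lowest located minimum; the barriers told here are electronic energies, all at B3LYP-D3(BJ)/def2-SVP; every structure stays as optimised in the gas phase; a solvent model changes the energy alone. For this step a barrier of 14.9 kcal/mol in the gas phase stands beside one of 18.2 kcal/mol in a conductor-like polarizable continuum model of acetonitrile; that makes a shift of +3.3 kcal/mol. Looking at all 257 counted steps of this class, eight of ten shifts lie from +2.0 kcal/mol to +3.4 kcal/mol, around a median of +2.8 kcal/mol; this step, itself counted, lies within that span. As for a further step of this class, add 2.8 kcal/mol to the value in the gas phase, and the result estimates that step's barrier in the conductor-like model of acetonitrile; the margin on that is 0.8 kcal/mol, the farthest that the span runs from its median; the margin speaks of the shift alone and leaves open whether the continuum model is right. With this step's own numbers the rule reads 14.9 kcal/mol plus 2.8 kcal/mol, or 17.7 kcal/mol; computed in the conductor-like model of acetonitrile, the barrier is 18.2 kcal/mol; the gap, 0.5 kcal/mol, lies inside the margin; the barrier in the gas phase, left as it is, lies 3.3 kcal/mol from the value computed in the conductor-like model of acetonitrile.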